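Which groups sit on and next to the reacting atoms in `[OH+]=C([C:3](F)=[CH2:7])[C:5](Cl)=[CH2:6]>>OC1=[C:5](Cl)[CH2:6][CH2:7][C+:3]1F`? C3 bears a fluorine atom and C5 bears a chlorine atom. Each of these two carbons also holds a methylene end by a double bond: C7 on C3 and C6 on C5. C6 and C7 bear two hydrogen atoms each and no other group.

The step drawn here, read from left to right, is a Nazarov cyclisation.

How is the reactant `[CH2:7]=[C:3](F)C(=[OH+])[C:5](=[CH2:6])Cl` built? Its backbone is an open chain of five carbon atoms, running from C7 through C3, an unlabelled central carbon and C5 to C6. The central carbon is bonded to C3 and to C5 by single bonds, and it carries an oxygen atom by a double bond. That oxygen bears one hydrogen atom and the positive formal charge of the cation. The fluorine atom and the chlorine atom therefore stand on the two carbons flanking the central carbon.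

Which bonds change between the labelled atoms? The two methylene ends join: C7-C6 forms. C7-C3 drops to a single bond, and C5-C6 drops to a single bond, in the same step.

What is new in the product? The product `OC1=[C:5](Cl)[CH2:6][CH2:7][C+:3]1F` holds a ring of five carbon atoms. C3 now bears the positive formal charge beside its fluorine atom. C5 bears the chlorine atom and stands in a double bond to the former central carbon, which now carries a neutral hydroxy group.

Electronic energies in the gas phase, barriers from the reactant at its lowest located minimum; both levels on geometries from B3LYP-D3(BJ)/def2-SVP. From M06-2X/def2-TZVP to ωB97M-V/def2-TZVP this step's barrier goes from 18.1 kcal/mol to 17.6 kcal/mol: by -0.5 kcal/mol. In its class, 133 steps computed alike, the same change comes to -0.7 kcal/mol in the median and to between -1.4 kcal/mol and -0.2 kcal/mol in eight of ten: this step lies inside that span. A next step of this class computed alike: its barrier at M06-2X/def2-TZVP plus the class's median, give or take 0.7 kcal/mol, is what to expect at ωB97M-V/def2-TZVP: it held in eight of ten or more of these steps. For this step the sum is 17.4 kcal/mol and the barrier at ωB97M-V/def2-TZVP 17.6 kcal/mol: 0.2 kcal/mol apart, within the allowance; without the median added the miss is 0.5 kcal/mol; this step is one of the 133 steps counted.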